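The reactant `Oc1cocn1` is a ring of five atoms that holds one oxygen and one nitrogen, with a hydroxyl group on the carbon next to the nitrogen. Written with labels it is `Oc1co[cH:6][n:9]1`. C6 stands between the ring oxygen and N9 and carries H6. In the product, `Oc1c[o+][c-:6][nH:9]1`, the same hydrogen stands on N9, C6 is drawn with a negative formal charge and the ring oxygen with a positive one. Two bonds change: C6-H6 breaks, and N9-H6 forms. C6 and N9 are direct neighbours, so the hydrogen passes from one atom to the next, and the reacting atoms form a ring of three atoms at the transition state. The rest of the drawing keeps its connections.

How high is the barrier of such a shift, and what can be said of it before the case itself is treated? A collection of related reactions offers a starting point, and it must be clear what that collection is.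

What makes these reactions one class: N9-H6 forms, and C6-H6 breaks; one reactant molecule; the data set of Grambow, Pattanaik and Green, computed anew at B3LYP-D3(BJ)/def2-SVP. Nothing else is shared by rule. The numbers of the class are counted over 52 of the reactions of this class from the data set of Grambow, Pattanaik and Green that we have computed anew, drawn by lot, each with a path of our own that joins its two ends.

For the energies that follow, barriers are counted from the minimum at the reactant end of the path; unless something else is named they are given in electronic energy, in the gas phase, at ωB97M-V/def2-TZVP//B3LYP-D3(BJ)/def2-SVP. How close does a median come to a single member when that member is kept out of the count? Tested in this way, the card shows a mean absolute error of 8.9 kcal/mol for the card's own estimate of the barrier in electronic energy (the median of the other members), each member left out in turn. As a count over the same reactions, for 10% of the members the left-out estimate lies within two kcal/mol of the calculated barrier. These two figures say what weight an estimate of this sort can bear.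

The anchor itself is a median barrier of the class of 75.6 kcal/mol in electronic energy above the minimum at the reactant end of the path. The spread around it is marked at one end by a 10th-percentile barrier of the class of 64.9 kcal/mol. At the other end stands a 90th-percentile barrier of the class of 88.3 kcal/mol.

Applied to the present case, the class card's estimate of 75.3 kcal/mol for the barrier in electronic energy above the minimum at the reactant end of the path at ωB97M-V/def2-TZVP//B3LYP-D3(BJ)/def2-SVP in the gas phase, made without this reaction, came out 0.5 kcal/mol too low. That figure is a statistic over other reactions and is no treatment of this molecule. For the hydrogen shift itself, the calculation finds a barrier of 75.8 kcal/mol in electronic energy above the minimum at the reactant end of the path at ωB97M-V/def2-TZVP//B3LYP-D3(BJ)/def2-SVP in the gas phase. Where does the product lie relative to the reactant? The path connecting the two minima gives a reaction energy of 33.9 kcal/mol in electronic energy between the minima at the two ends of the path at ωB97M-V/def2-TZVP//B3LYP-D3(BJ)/def2-SVP in the gas phase.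

The geometry of the saddle point can be put to the same test. For the forming bond the card holds a median N9-H6 length of 1.18 Å at the transition states of the class, with a 10th-percentile N9-H6 length of 1.12 Å. The optimised saddle point of this reaction has N9-H6 at 1.25 Å and C6-H6 at 1.32 Å at the transition state. For the forming bond, the class card's estimate of 1.18 Å for N9-H6 at the transition state, made without this reaction, came out 0.07 Å too short. For the breaking bond, the class card's estimate of 1.39 Å for C6-H6 at the transition state, made without this reaction, came out 0.07 Å too long.

How far has the one bond gone when the other has come this far? On the measure used, bond orders are Wiberg bond orders in the IAO basis, at B3LYP-D3(BJ)/def2-SVP. By that measure, C6-H6 and N9-H6 are about equally far along at the transition state. As for its place along the path, the saddle point is central.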